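Start with the groups on the reacting atoms in `CC[C:6]#[N+:1][CH2-:3].CC(C)[C:5]#[C:9]C>>CC[C:6]1=[N:1][CH2:3][C:5](C(C)C)=[C:9]1C`. An ethyl group sits on C6, and C6 is bonded to N1, which carries the positive formal charge. N1 in turn holds C3, a methylene end with the negative formal charge. The alkyne has an isopropyl group on C5 and a methyl group on C9. As drawn, from left to right, this step is a 1,3-dipolar cycloaddition of a nitrile ylide to an alkyne. Two bonds form, C6-C9 and C3-C5, and they tie the two ends of the chain C6, N1, C3 to the two alkyne carbons. The ring of the product, as drawn, has five atoms: C6, N1, C3, C5 and C9. C9-C5 and C6-N1 are each drawn triple on the left and double on the right.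

None of that gives an energy, and a careful reader has to ask for more. How high is the saddle point between these two sides? How much of any such height belongs to the level at which it is taken? How far does the number differ from one level to the next? The saddle point and the minima on both sides were optimised at B3LYP-D3(BJ)/def2-SVP, and every other level here is a single point on those structures. The level is B3LYP-D3(BJ)/def2-SVP in the gas phase, the energies are given in electronic energy and a barrier is counted from the separated molecules, unless something else is named. What, then, must the two molecules pay to reach the saddle point? The step has to pass an 8.7 kcal/mol barrier in electronic energy above the separated molecules at B3LYP-D3(BJ)/def2-SVP in the gas phase. What does a second functional give, with the basis set unchanged? That single point yields an 8.1 kcal/mol barrier in electronic energy above the separated molecules at PBE0-D3(BJ)/def2-SVP//B3LYP-D3(BJ)/def2-SVP in the gas phase. And with another functional and another basis set at once? The calculation now has a 12.8 kcal/mol barrier in electronic energy above the separated molecules at ωB97X-D/def2-TZVP//B3LYP-D3(BJ)/def2-SVP in the gas phase.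

Now the two ends of the step, the separate molecules on the left and the ring on the right. The calculation finds a reaction energy of -90.9 kcal/mol in electronic energy between the separate, relaxed molecules of the two sides at B3LYP-D3(BJ)/def2-SVP in the gas phase. The second single point brings a reaction energy of -101.4 kcal/mol in electronic energy between the separate, relaxed molecules of the two sides at PBE0-D3(BJ)/def2-SVP//B3LYP-D3(BJ)/def2-SVP in the gas phase. The third brings a reaction energy of -93.9 kcal/mol in electronic energy between the separate, relaxed molecules of the two sides at ωB97X-D/def2-TZVP//B3LYP-D3(BJ)/def2-SVP in the gas phase.

What is still open is the size of each gap in the barrier, stated against one reference. With B3LYP-D3(BJ)/def2-SVP as the reference, PBE0-D3(BJ)/def2-SVP//B3LYP-D3(BJ)/def2-SVP moves the barrier, counted from the separated molecules, by no more than 0.6 kcal/mol, in electronic energy in the gas phase: the two values count as about the same. And the remaining level? With B3LYP-D3(BJ)/def2-SVP as the reference, ωB97X-D/def2-TZVP//B3LYP-D3(BJ)/def2-SVP gives a barrier, counted from the separated molecules, that is 4.1 kcal/mol higher, in electronic energy in the gas phase.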